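`C[C:5](C)=[O+:1][O-:6].Brc1ccc(C[OH:9])cc1`

Two methyl groups sit on C5 of the molecule `C[C:5](C)=[O+:1][O-:6]`, and C5 is double-bonded to O1. O1 carries a formal plus charge and has O6 next to it, with a formal minus charge. The partner is the benzyl alcohol `Brc1ccc(C[OH:9])cc1`: O9 bears H9 and a methylene group, and that methylene group stands on a benzene ring with a bromine atom para to it. On the other side of the arrow stands one molecule, `C[C:5](C)([O:1][OH:6])[O:9]Cc1ccc(Br)cc1`. As drawn, from left to right, this step is an addition of the O-H bond of a single water or alcohol molecule across a carbonyl oxide, computed in the gas phase.

Two bonds are new on the product side, C5-O9 and O6-H9, and one is gone, O9-H9. H9 passes from O9 to O6, the end oxygen of the carbonyl oxide. C5-O1 drops to a single bond. C5 now bears four single bonds: to the two methyl groups, to O1 and to O9. O9 stands between C5 and the methylene group as an ether oxygen. O6 has O1 and the former H9 as its neighbours, and with O1 it makes a hydroperoxy group on C5. The formal charges on O1 and O6 are gone, and the product is drawn with no charges at all.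

Only the level of the energy changes: the geometries are those of B3LYP-D3(BJ)/def2-SVP; the energies are electronic, in the gas phase; reaction energies are differences between the separate, relaxed molecules of the two sides. At B3LYP-D3(BJ)/def2-SVP this step's reaction energy is -44.1 kcal/mol; at B3LYP-D3(BJ)/def2-TZVP it is -36.5 kcal/mol, a shift of +7.6 kcal/mol. In this class, with 95 steps counted, the shift has its median at +8.8 kcal/mol; +6.6 kcal/mol to +10.3 kcal/mol holds eight of ten; this step, one of those counted, lies inside that span. On a further step of the class, the estimate of the reaction energy at B3LYP-D3(BJ)/def2-TZVP is the value at B3LYP-D3(BJ)/def2-SVP plus 8.8 kcal/mol, usually to within 2.2 kcal/mol, that span's farthest reach from its median; that margin is on the change of level alone. For this step the rule yields -44.1 kcal/mol plus 8.8 kcal/mol, that is -35.3 kcal/mol; at B3LYP-D3(BJ)/def2-TZVP the calculation gives -36.5 kcal/mol, 1.2 kcal/mol away, inside the margin.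

How often such an estimate holds was counted on some computed cases of the class; for further cases it may hold less often.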